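Start with what sits on the reacting atoms, and keep your pencil on the drawing. Here is the diene, `C[C:4]([CH:5]=[CH2:9])=[CH2:7]`: a chain of four carbons, C7, C4, C5 and C9, with a methyl group on C4. So one end of the chain, C7, stands right next to that substituent, and the other end, C9, is attached to C5, which carries a single hydrogen. Now the partner, `C1CC[C:6](=[S:1])C1`: S1 is double-bonded to C6, and C6 is a ring atom with a methylene group of the ring on each side.

What can these two do with each other? Each end of the diene can bond to either end of the carbon-sulfur double bond, and that gives you a fork. One branch is `C[C:4]([CH:5]=[CH2:9])=[CH2:7].C1CC[C:6](=[S:1])C1>>C[C:4]1=[CH:5][CH2:9][C:6]2(CCCC2)[S:1][CH2:7]1`: C9-C6 forms, C7-S1 forms, and sulfur ends up on C7, next to the methyl-bearing C4. Its name is the sulfur near inner substituent path. The other branch is `C[C:4]([CH:5]=[CH2:9])=[CH2:7].C1CC[C:6](=[S:1])C1>>C[C:4]1=[CH:5][CH2:9][S:1][C:6]2(CCCC2)[CH2:7]1`: C7-C6 forms, C9-S1 forms, and sulfur ends up on C9. That one is the sulfur far from inner substituent path. Each product holds a new six-membered ring that shares one carbon with the old five-membered ring. On both branches C4-C5 rises to a double bond, and C5-C9, C4-C7 and C6-S1 each drop to a single bond.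

Three questions stay open. How far have the new bonds come at each transition state? How high is each barrier? And what, if anything, tells the two transition states apart?

You need a convention for the bonds: the bond orders are of Wiberg's kind, in the IAO basis and the charges are IAO charges, at B3LYP-D3(BJ)/def2-SVP. Follow the branch with sulfur on C7 up to its saddle point: C9-C6 has made 34% of its change in bond order at the transition state of the sulfur near inner substituent path, and C7-S1 has made 36% of its change in bond order. Then the branch with sulfur on C9: C7-C6 has made 36% of its change in bond order at the transition state of the sulfur far from inner substituent path, and C9-S1 has made 33% of its change in bond order. And where does that leave the saddle points on the way from start to product? The transition state is early in both paths.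

Now to the heights: what follows is electronic energy at ωB97M-V/def2-TZVP on geometries from B3LYP-D3(BJ)/def2-SVP in the gas phase, with each barrier counted from the separated molecules, wherever nothing else is named. As for the two barriers, the barrier in electronic energy above the separated molecules at ωB97M-V/def2-TZVP//B3LYP-D3(BJ)/def2-SVP in the gas phase on the sulfur far from inner substituent path, 16.4 kcal/mol, and that on the sulfur near inner substituent path, 16.9 kcal/mol, are about the same. How wide is the gap? The barrier in electronic energy above the separated molecules at ωB97M-V/def2-TZVP//B3LYP-D3(BJ)/def2-SVP in the gas phase of the sulfur near inner substituent path and that of the sulfur far from inner substituent path lie 0.5 kcal/mol apart, which counts as about the same. For this fork, the sulfur far from inner substituent path and the sulfur near inner substituent path lie too close to name a winner. And the products? The reaction energy in electronic energy between the separate, relaxed molecules of the two sides at ωB97M-V/def2-TZVP//B3LYP-D3(BJ)/def2-SVP in the gas phase on the sulfur far from inner substituent path, -39.3 kcal/mol, and that on the sulfur near inner substituent path, -39.1 kcal/mol, are about the same.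

Now look inside the two transition states, one question at a time. Is either one lopsided in its bond making? At the transition state of the sulfur near inner substituent path, C7-S1 and C9-C6 are about equally far along, and at the transition state of the sulfur far from inner substituent path, C7-C6 and C9-S1 are about equally far along. What does sulfur carry? The charge on S1 at the transition state of the sulfur far from inner substituent path, -0.11 e, is more negative than that at the transition state of the sulfur near inner substituent path, -0.08 e. And its partner atom? The calculation has C6 with a charge of -0.06 e at the transition state of the sulfur far from inner substituent path, beside C6 with a charge of -0.08 e at the transition state of the sulfur near inner substituent path. The diene ends on the branch with sulfur on C9 carry C7 with a charge of -0.27 e at the transition state of the sulfur far from inner substituent path and C9 with a charge of -0.23 e. On the branch with sulfur on C7 they carry C7 with a charge of -0.25 e at the transition state of the sulfur near inner substituent path and C9 with a charge of -0.26 e.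

One last comparison remains for you to weigh: the barrier in electronic energy above the separated molecules at B3LYP-D3(BJ)/def2-SVP in the gas phase on the sulfur far from inner substituent path, 9.9 kcal/mol, and that on the sulfur near inner substituent path, 10.2 kcal/mol, are about the same.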